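The vinyl member: `C=C/[CH:4]=[N+:1](/C)[O-:6].C[C:5]#[CH:2]>>C=C[C@@H:4]1[N:1](C)[O:6][C:5](C)=[CH:2]1`. The cyclopropyl member: `C/[N+:1]([O-:6])=[CH:4]/C1CC1.C[C:5]#[CH:2]>>C[N:1]1[O:6][C:5](C)=[CH:2][C@H:4]1C1CC1`.

Taken from left to right as drawn, each of the two reactions is a 1,3-dipolar cycloaddition of a nitrone to an alkyne.

Same in both: the alkyne on the left, with C5 carrying a methyl group and C2 the terminal hydrogen, and the nitrone core of the other left-hand molecule, where C4 is double-bonded to N1, N1 carries a methyl group and the formal positive charge, and O6 is bonded to N1 and carries the formal negative charge. Each left-hand side is two separate molecules. Each right-hand side is one molecule with a five-membered ring, running N1, O6, C5, C2, C4 and back to N1. The right-hand side has two new bonds that the left-hand side lacks: C4-C2 forms and O6-C5 forms, in each reaction. C4-N1 drops to a single bond. C2-C5 drops to a double bond. The formal charges on N1 and O6 are gone on the right. Now the one change. The vinyl member has a vinyl group on C4, the cyclopropyl member a cyclopropyl group on C4, on the left-hand and the right-hand side alike. The changed group stands directly on an atom whose bonds change.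

What is compared throughout is the electronic reaction energy in the gas phase; for both members the reaction energy is taken between the separate, relaxed molecules of the two sides, right-hand side less left-hand side; structures are not part of the comparison: reactants and products are those optimised at B3LYP-D3(BJ)/def2-SVP for both levels; reaction energies are ranked with their signs, the more negative being the lower, and not ranked at 1.0 kcal/mol or less apart. For the reaction energy at B3LYP/def2-SVP the calculation returns -37.6 kcal/mol for the vinyl member and -42.9 kcal/mol for the cyclopropyl member: the cyclopropyl member is lower in reaction energy by 5.3 kcal/mol. At B3LYP-D3(BJ)/def2-SVP the vinyl member shows a reaction energy of -43.1 kcal/mol, the cyclopropyl member one of -49.8 kcal/mol; the difference comes to 6.7 kcal/mol, and the lower value belongs to the cyclopropyl member. The difference, the cyclopropyl member's reaction energy less the vinyl member's, is what a formal exchange would cost or give: the cyclopropyl member's reaction forwards together with the vinyl member's backwards. The step from B3LYP/def2-SVP to B3LYP-D3(BJ)/def2-SVP changes the reaction energy of the vinyl member by -5.5 kcal/mol and that of the cyclopropyl member by -6.9 kcal/mol: the difference goes from -5.3 kcal/mol to -6.7 kcal/mol, a change of 1.4 kcal/mol. From 461 reactions of this class 482 pairs were formed and counted: a pair's difference changes by a median of 0.6 kcal/mol, against 6.6 kcal/mol for a reaction energy alone, both as sizes; in eight pairs out of ten the change is 1.2 kcal/mol or less; a lower member is named at B3LYP/def2-SVP in 345 pairs; at B3LYP-D3(BJ)/def2-SVP that member stays lower in 291, gives way in 1, and the call is too close in 53; this pair was itself counted for the class. Looking ahead to the next pair of this class, the difference at B3LYP/def2-SVP serves as the estimate at B3LYP-D3(BJ)/def2-SVP, to within 1.2 kcal/mol eight times out of ten; of the 345 ranked pairs the ranking survives in 291; one reaction energy alone shifts by 6.6 kcal/mol in the median, at least double the 0.6 kcal/mol of a difference; whether either level is right in itself, these counts do not say. For this pair the rule is off by 1.4 kcal/mol, a miss outside the 1.2 kcal/mol that covers eight pairs in ten; the cyclopropyl member stays the lower member, at B3LYP/def2-SVP and at B3LYP-D3(BJ)/def2-SVP.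

How often such an estimate holds was counted on some computed cases of the class; for further cases it may hold less often.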